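Question: for `C[C@@:6]12CC[C@@H:7]([CH:4]=[N:9]1)[N:5]=[N:8]2>>C[C:6]1=[N:9][CH:4]=[CH:7]CC1.[N:5]#[N:8]`, which bonds change, and where does this step stand in its class?

C6-N8 and N5-C7 have to break, and no pair of atoms that starts apart ends up bonded. As drawn, from left to right, this step is a retro-Diels-Alder loss of dinitrogen from the bicyclic adduct of an azine and an alkene.

The reactant is a bicycle whose bridgehead atoms are C6 and C7. Three bridges join them: two methylene groups; C4 and N9, linked by a double bond; and N5 and N8, also linked by a double bond. C6 carries a methyl group, and C7 and C4 each carry one hydrogen. Both bridgeheads are drawn as stereocentres in the reactant.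

Two molecules stand on the product side. Dinitrogen, `[N:5]#[N:8]`, holds N5 and N8, and N8-N5 rises to a triple bond. The other molecule, `C[C:6]1=[N:9][CH:4]=[CH:7]CC1`, is a six-membered ring with a methyl group. In it, C6-N9 rises to a double bond, C7-C4 rises to a double bond, and C4-N9 drops to a single bond.

The geometries come from B3LYP-D3(BJ)/def2-SVP and stay the same at both levels; reaction energies are differences between the separate, relaxed molecules of the two sides; the comparison is of electronic energies in the gas phase. From B3LYP/def2-SVP to B3LYP-D3(BJ)/def2-SVP this step's reaction energy goes from -36.8 kcal/mol to -31.6 kcal/mol; that is a shift of +5.2 kcal/mol. Among the 538 steps counted for this class, shifts run from +4.8 kcal/mol to +5.9 kcal/mol in eight cases of ten, with a median of +5.4 kcal/mol; this step is among those counted and lies inside that span. For a further step of this class, its reaction energy at B3LYP/def2-SVP plus 5.4 kcal/mol stands for the one at B3LYP-D3(BJ)/def2-SVP, with a margin of 0.6 kcal/mol, that span's farthest reach from its median; what the margin covers is the shift's spread among the counted steps, not the error of either level. This step by the rule: -36.8 kcal/mol plus 5.4 kcal/mol comes to -31.4 kcal/mol; the value computed at B3LYP-D3(BJ)/def2-SVP is -31.6 kcal/mol, 0.2 kcal/mol away, inside the margin.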